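`C=C/[CH:8]=[CH:9]\[CH:2]=[CH:4]/[CH2:5]C(F)(F)F>>C=C[CH2:8]/[CH:9]=[CH:2]\[CH:4]=[CH:5]\C(F)(F)F`

`C=C/[CH:8]=[CH:9]\[CH:2]=[CH:4]/[CH2:5]C(OC)OC>>C=C[CH2:8]/[CH:9]=[CH:2]\[CH:4]=[CH:5]\C(OC)OC`

Taken from left to right as drawn, the one reaction is a [1,5]-sigmatropic hydrogen shift and so is the other.

The trifluoromethyl member and the dimethoxymethyl member are built on one open chain of seven carbon atoms, and the same named atoms take part in each. On the left-hand side of each reaction, three double bonds stand in a row, running from the unlabelled vinyl end through C8, C9, C2 and C4, and the chain ends in the saturated carbon C5, which bears H5. On the right-hand side, C8 is the saturated carbon; it bears H5 and separates the vinyl end from two double bonds in a row, running from C9 to C5. H5-C8 forms and H5-C5 breaks. C5-C4 rises to a double bond, and so does C2-C9; C4-C2 drops to a single bond, and so does C9-C8. The one group that is changed stands on C5: a trifluoromethyl group in the trifluoromethyl member, a dimethoxymethyl group in the dimethoxymethyl member. On the left-hand side it sits on an atom whose bonds change, the carbon that bears H5. On the right-hand side it sits on that same atom, now a doubly bonded carbon, four bonds away from C8.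

Lower means further towards the negative; at 1.0 kcal/mol or less apart, two reaction energies are too close to call; what is compared throughout is the reaction energy at B3LYP-D3(BJ)/def2-SVP in the gas phase; the structures of reactants and products were optimised once, at B3LYP-D3(BJ)/def2-SVP, and their harmonic frequencies come from that level too; both reaction energies are defined alike: the difference between the reactant and the product, each at its lowest located minimum, with the left-hand side subtracted; the conditions behind a free energy are an ideal gas at 1 atm for each molecule, and 298.15 K.

The trifluoromethyl member has a reaction energy of 7.8 kcal/mol in electronic energy, the dimethoxymethyl member one of 5.7 kcal/mol, so that the dimethoxymethyl member lies 2.1 kcal/mol lower.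

In free energy the trifluoromethyl member shows a reaction energy of 6.9 kcal/mol, the dimethoxymethyl member one of 4.3 kcal/mol; the difference comes to 2.6 kcal/mol, and the lower value belongs to the dimethoxymethyl member.

On paper, the dimethoxymethyl member's reaction forwards and the trifluoromethyl member's backwards add up to an exchange, whose energy is the dimethoxymethyl member's reaction energy less the trifluoromethyl member's.

The shifts from electronic energy to free energy are -0.9 kcal/mol (the trifluoromethyl member) and -1.4 kcal/mol (the dimethoxymethyl member); the difference was -2.1 kcal/mol and becomes -2.6 kcal/mol: a change of 0.5 kcal/mol.

In this class, where 146 pairs of 105 reactions are counted, one reaction energy shifts by 0.4 kcal/mol and a pair's difference by 0.4 kcal/mol (median sizes); in eight pairs out of ten the difference changes by 0.8 kcal/mol at most; 81 pairs can be ranked in electronic energy, and in free energy the ranking is unchanged in 66, reversed in none and lost, as too close, in 15; this pair was itself counted.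

If a further pair from the class is to be judged, take the difference in free energy to be its value in electronic energy: within 0.8 kcal/mol of that value eight times out of ten; in 66 of the 81 ranked pairs the lower member stays the same; single reaction energies are shifted no more than differences in this class: 0.4 kcal/mol against 0.4 kcal/mol in the median; agreement between the two settings is counted; the accuracy of the harmonic treatment is a separate matter.

This pair: a change of 0.5 kcal/mol in the difference, within the 0.8 kcal/mol that covers eight pairs in ten; the dimethoxymethyl member stays the lower member, in electronic energy and in free energy.

How often such an estimate holds was counted on some computed cases of the class; for further cases it may hold less often.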